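"How high is the barrier of this step, and how much does the number differ from one level of theory to another?"

Let us begin with the groups on the reacting atoms, in the step as drawn: `COc1ccc([CH:8]=[N+:6]=[N-:5])cc1.N#CC[C:7]#[CH:2]>>COc1ccc([C@@H:8]2[N:6]=[N:5][CH:2]=[C:7]2CC#N)cc1`. C8 carries one hydrogen and a benzene ring with a methoxy group para to the point of attachment. C8 is bonded to N6, and N6 to the terminal nitrogen N5. In the other molecule, C2 is the alkyne end and carries one hydrogen, while C7 carries a methylene group that leads on to the cyano group.

Two bonds form, C8-C7 and N5-C2, and the product has a five-membered ring of C8, N6, N5, C2 and C7. C8-N6 drops to a single bond. C7-C2, a triple bond in the alkyne, is a double bond in the product.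

As drawn, from left to right, this step is a 1,3-dipolar cycloaddition of a diazo compound to an alkyne.

At the saddle point the reacting atoms form a ring of five atoms. That saddle point and the minima on both sides were optimised at B3LYP-D3(BJ)/def2-SVP, and every other level here is a single point on those geometries. So what is the barrier at the geometry's own level, what is the reaction energy, and what does each further level give for these two quantities?

Here the level is B3LYP-D3(BJ)/def2-SVP in the gas phase, energies are told in electronic energy and a barrier is measured from the separated molecules, save where something else is named. The calculation gives an 8.1 kcal/mol barrier at B3LYP-D3(BJ)/def2-SVP in the gas phase, in electronic energy, above the separated molecules. The whole step comes to a -53.1 kcal/mol reaction energy at B3LYP-D3(BJ)/def2-SVP in the gas phase, in electronic energy, between the separate, relaxed molecules of the two sides.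

Next come two levels that share one functional and differ in basis set. The first of them yields an 11.0 kcal/mol barrier at M06-2X/6-311+G(d,p)//B3LYP-D3(BJ)/def2-SVP in the gas phase, in electronic energy, above the separated molecules. For the whole step it has a -54.0 kcal/mol reaction energy at M06-2X/6-311+G(d,p)//B3LYP-D3(BJ)/def2-SVP in the gas phase, in electronic energy, between the separate, relaxed molecules of the two sides. With B3LYP-D3(BJ)/def2-SVP as the reference, M06-2X/6-311+G(d,p)//B3LYP-D3(BJ)/def2-SVP gives a barrier, counted from the separated molecules, that is 2.9 kcal/mol higher, in electronic energy in the gas phase.

What about the second basis set? There we find a 13.5 kcal/mol barrier at M06-2X/def2-TZVP//B3LYP-D3(BJ)/def2-SVP in the gas phase, in electronic energy, above the separated molecules. The whole step stands at a -50.9 kcal/mol reaction energy at M06-2X/def2-TZVP//B3LYP-D3(BJ)/def2-SVP in the gas phase, in electronic energy, between the separate, relaxed molecules of the two sides. With B3LYP-D3(BJ)/def2-SVP as the reference, M06-2X/def2-TZVP//B3LYP-D3(BJ)/def2-SVP gives a barrier, counted from the separated molecules, that is 5.4 kcal/mol higher, in electronic energy in the gas phase.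

One level remains, with another functional and the basis set of the optimisation. It yields an 11.2 kcal/mol barrier at ωB97X-D/def2-SVP//B3LYP-D3(BJ)/def2-SVP in the gas phase, in electronic energy, above the separated molecules. For the whole step we have a -59.8 kcal/mol reaction energy at ωB97X-D/def2-SVP//B3LYP-D3(BJ)/def2-SVP in the gas phase, in electronic energy, between the separate, relaxed molecules of the two sides. With B3LYP-D3(BJ)/def2-SVP as the reference, ωB97X-D/def2-SVP//B3LYP-D3(BJ)/def2-SVP gives a barrier, counted from the separated molecules, that is 3.1 kcal/mol higher, in electronic energy in the gas phase.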